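`COc1ccccc1[S@@:6]([CH2:2][CH:9]=[CH2:4])=[O:1]>>COc1ccccc1[S:6][O:1][CH2:4][CH:9]=[CH2:2]`

`COC(=O)c1ccc([S@:6]([CH2:2][CH:9]=[CH2:4])=[O:1])cc1>>COC(=O)c1ccc([S:6][O:1][CH2:4][CH:9]=[CH2:2])cc1`

As drawn, from left to right, either reaction is a [2,3]-sigmatropic rearrangement of an allylic sulfoxide or selenoxide (the Mislow-Evans type).

The single change between the two structures is the group on S6. In the 2-methoxyphenyl member, S6 carries a benzene ring with a methoxy group ortho to the ring carbon bonded to sulfur; in the 4-(methoxycarbonyl)phenyl member, S6 carries a benzene ring with a methyl ester group para to that carbon. The rest of the drawing is common to both. Each starting molecule is an allyl aryl sulfoxide: S6 holds the aryl ring, the oxygen O1 and an allyl chain, whose methylene carbon C2 is joined to S6 and continues through C9 to the terminal alkene carbon C4. In both reactions, one new bond forms, C4-O1, and one bond breaks, C2-S6. In the same step, C4-C9 drops to a single bond, C9-C2 rises to a double bond, and S6-O1 drops to a single bond. S6 is thus a reacting atom, and the ring carbon attached to it stands next to one. The methoxy group and the methyl ester group sit further off on the ring, and neither takes part in a drawn bond change. Each product is an allyl aryl sulfenate ester, in which S6 holds the unchanged aryl ring and O1, O1 is joined to C4, and C2 is now the terminal alkene carbon.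

Two barriers that lie 1.0 kcal/mol or less apart count as too close to call; the geometries come from B3LYP-D3(BJ)/def2-SVP for both levels; the barriers are given in electronic energy, in the gas phase; both members' barriers are counted from the reactant at its lowest located minimum.

At B3LYP/def2-SVP the calculation gives 12.8 kcal/mol for the 2-methoxyphenyl member and 11.4 kcal/mol for the 4-(methoxycarbonyl)phenyl member: the two lie 1.4 kcal/mol apart, and the 4-(methoxycarbonyl)phenyl member has the lower barrier.

The 2-methoxyphenyl member comes to a barrier of 12.4 kcal/mol at B3LYP-D3(BJ)/def2-SVP, the 4-(methoxycarbonyl)phenyl member to one of 10.9 kcal/mol: the two lie 1.5 kcal/mol apart, and the 4-(methoxycarbonyl)phenyl member has the lower barrier.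

Set against B3LYP/def2-SVP, B3LYP-D3(BJ)/def2-SVP moves the 2-methoxyphenyl member's barrier by -0.4 kcal/mol and the 4-(methoxycarbonyl)phenyl member's by -0.5 kcal/mol: the gap (the 4-(methoxycarbonyl)phenyl member's barrier less the 2-methoxyphenyl member's) goes from -1.4 kcal/mol to -1.5 kcal/mol and so moves by 0.1 kcal/mol.

Over 156 counted pairs, made of 125 reactions of this class, the same change of level moves a barrier by 0.9 kcal/mol in the median and a pair's gap by 0.5 kcal/mol, sizes without sign; eight of ten gaps move by 1.6 kcal/mol or less; among the 88 pairs with a called gap at B3LYP/def2-SVP the order is the same at B3LYP-D3(BJ)/def2-SVP for 72, the other way round for none and too close to call for 16; this pair is one of those counted.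

For a further pair of this class, the gap at B3LYP/def2-SVP stands for the gap at B3LYP-D3(BJ)/def2-SVP, give or take 1.6 kcal/mol in eight cases of ten; a barrier by itself moves by 0.9 kcal/mol in the median, more than a gap (0.5 kcal/mol) but less than twice as far; none of these numbers says how accurate either level is.

Worked on this pair: a move of 0.1 kcal/mol, within the allowance of 1.6 kcal/mol; the order of the two holds, with the 4-(methoxycarbonyl)phenyl member the lower at B3LYP/def2-SVP as at B3LYP-D3(BJ)/def2-SVP.

How often such an estimate holds was counted on some computed cases of the class; for further cases it may hold less often.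

On the same geometries the more reliable ωB97M-V/def2-TZVP gives barriers of 24.5 kcal/mol for the 2-methoxyphenyl member and 23.9 kcal/mol for the 4-(methoxycarbonyl)phenyl member.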